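`C[C:1]#[C:2][CH2:6][B:7]1OCCO1.FC(F)(F)[CH:9]=[O:8]`

Notes to self on what "the barrier" means for this step. On the left, a methyl group sits on C1 of the triple bond, and C2 at the other end carries the methylene carbon C6, which ties the triple bond to boron, B7. B7 sits in a five-membered ring with two oxygens and two carbons. In the partner, the carbonyl carbon C9 bears a trifluoromethyl group and a hydrogen.

Drawn out: `C[C:1]#[C:2][CH2:6][B:7]1OCCO1.FC(F)(F)[CH:9]=[O:8]>>C[C:1](=[C:2]=[CH2:6])[C@@H:9](C(F)(F)F)[O:8][B:7]1OCCO1`.

The step drawn here, read from left to right, is a propargylboration of an aldehyde, in which the far end of the triple bond takes the carbonyl carbon over a ring of six.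

Reading across the arrow, C1-C9 and B7-O8 are the two new bonds, and C6-B7 breaks. C2-C6 rises to a double bond. O8-C9 drops to a single bond. C1-C2 is triple on the left and double on the right, so C1, C2 and C6 end up as a chain with two adjacent double bonds. The ring on boron comes through unchanged. At the transition state the reacting atoms form a ring of six atoms.

So, what is open? How high is that saddle point? And how far does the quoted number move when the kind of energy changes, with the structure staying the same? Where does the step end up?

Convention for these notes: unless something else is named, barriers are counted from the separated molecules and given in electronic energy, in the gas phase, at ωB97M-V/def2-TZVP//B3LYP-D3(BJ)/def2-SVP. The calculation finds a 3.9 kcal/mol barrier at ωB97M-V/def2-TZVP//B3LYP-D3(BJ)/def2-SVP in the gas phase, in electronic energy, above the separated molecules.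

Zero-point energy is the vibrational energy a molecule keeps even in its lowest vibrational state, and electronic energy alone leaves it out. Counting it, the step has a 5.4 kcal/mol barrier at ωB97M-V/def2-TZVP//B3LYP-D3(BJ)/def2-SVP in the gas phase, in electronic energy with zero-point energy, above the separated molecules. As a shift, at B3LYP-D3(BJ)/def2-SVP in the gas phase, electronic energy with zero-point energy in place of electronic energy raises the barrier, counted from the separated molecules, by 1.5 kcal/mol.

Enthalpy is the next kind, and there the step has a 4.1 kcal/mol barrier at ωB97M-V/def2-TZVP//B3LYP-D3(BJ)/def2-SVP in the gas phase, in enthalpy, above the separated molecules. Seen as a shift, at B3LYP-D3(BJ)/def2-SVP in the gas phase, enthalpy in place of electronic energy moves the barrier, counted from the separated molecules, by 0.2 kcal/mol: the two values count as about the same.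

Then comes free energy, where this step has a 22.0 kcal/mol barrier at ωB97M-V/def2-TZVP//B3LYP-D3(BJ)/def2-SVP in the gas phase, in free energy (harmonic, 1 atm), above the separated molecules. Two choices remain open inside free energy: how the low modes are treated, and which standard state applies. Taking the low modes after Grimme gives a 20.9 kcal/mol barrier at ωB97M-V/def2-TZVP//B3LYP-D3(BJ)/def2-SVP in the gas phase, in free energy (low modes after Grimme, 1 atm), above the separated molecules. Staying with harmonic modes, the other standard state gives a 20.1 kcal/mol barrier at ωB97M-V/def2-TZVP//B3LYP-D3(BJ)/def2-SVP in the gas phase, in free energy (harmonic, 1 M), above the separated molecules. Changing both choices gives a 19.0 kcal/mol barrier at ωB97M-V/def2-TZVP//B3LYP-D3(BJ)/def2-SVP in the gas phase, in free energy (low modes after Grimme, 1 M), above the separated molecules. As a shift, at B3LYP-D3(BJ)/def2-SVP in the gas phase, free energy (low modes after Grimme, 1 M) in place of electronic energy raises the barrier, counted from the separated molecules, by 15.1 kcal/mol.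

Now the far end of the path, the product with its new allene unit and boron on O8. The path ends with a -39.3 kcal/mol reaction energy at ωB97M-V/def2-TZVP//B3LYP-D3(BJ)/def2-SVP in the gas phase, in electronic energy, between the minima at the two ends of the path. It also carries a -40.1 kcal/mol reaction energy at B3LYP-D3(BJ)/def2-SVP in the gas phase, in electronic energy, between the minima at the two ends of the path.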